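`CC(C)(C)[C@@H:8](C)[C:2](=O)[N:9]=[N+:4]=[N-:7]`

Five acyl azides share one frame, and the drawings show at once what sits around the reacting atoms. In every member C2 is a carbonyl carbon joined to C8 on one side and to N9 on the other. N9 begins the azide chain N9, N4, N7, with a formal positive charge drawn on N4 and a formal negative charge on N7. C8 holds a methyl group, a hydrogen and the one group that varies. The reactants are `C[C@@H](C(=O)N=[N+]=[N-])C(C)(C)C` with a tert-butyl group, `COC(OC)[C@H](C)C(=O)N=[N+]=[N-]` with a dimethoxymethyl group, `CC(C)C[C@@H](C)C(=O)N=[N+]=[N-]` with an isobutyl group, `COC(=O)C[C@H](C)C(=O)N=[N+]=[N-]` with a (methoxycarbonyl)methyl group and `C[C@H](Cl)C(=O)N=[N+]=[N-]` with a chloro group.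

Written with labels, the tert-butyl member runs `CC(C)(C)[C@@H:8](C)[C:2](=O)[N:9]=[N+:4]=[N-:7]>>CC(C)(C)[C@@H:8](C)[N:9]=[C:2]=O.[N:4]#[N:7]`, and the reacting atoms carry the same labels in the other four. One bond forms and two break. C8-N9 forms, C8-C2 breaks and N9-N4 breaks, and C8 passes from C2 to N9 with all three of its other substituents. C2-N9 rises to a double bond, and N4-N7 rises to the triple bond of dinitrogen, which leaves as a separate molecule. C2 ends with two double bonds, one to its oxygen and one to N9, and the product is an isocyanate such as `C[C@H](Cl)N=C=O`, with the formal charges of the azide gone.

What differs sits on C8, the atom that moves. The varied group is therefore attached directly to a reacting atom, and none of the bonds inside it changes in the drawn reaction. Its point of attachment stands two bonds from C2 in the reactant and two bonds from N9 in the product.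

The atom that joins the group to C8 divides the members into two sets: chlorine in the chloro member, carbon in the other four. Within the carbon set, the tert-butyl group attaches through a carbon with three methyl groups, and the dimethoxymethyl group through a carbon with one hydrogen and two methoxy groups. The isobutyl and (methoxycarbonyl)methyl groups both attach through a methylene group, which leads on to an isopropyl group in one and to the ester group in the other.

Counting outward from C8 gives a second grouping. Chlorine lies one bond away, the methoxy oxygens of the acetal carbon two bonds away and the ester oxygens three bonds away, while the tert-butyl and isobutyl groups hold carbon and hydrogen alone.

Two questions are open. How high is the barrier for each group, and where do the groups with chlorine or oxygen stand beside the two made of carbon and hydrogen?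

What follows is electronic energy at ωB97M-V/def2-TZVP on geometries from B3LYP-D3(BJ)/def2-SVP in the gas phase wherever nothing else is named, with each barrier counted from the reactant at its lowest located minimum. For the two groups that branch at the atom joined to C8, the barrier in electronic energy above the reactant at its lowest located minimum at ωB97M-V/def2-TZVP//B3LYP-D3(BJ)/def2-SVP in the gas phase for the tert-butyl member, 26.0 kcal/mol, and that for the dimethoxymethyl member, 26.8 kcal/mol, are about the same. With a methylene on C8 and an isopropyl group beyond it, the step has a barrier for the isobutyl member of 25.8 kcal/mol in electronic energy above the reactant at its lowest located minimum at ωB97M-V/def2-TZVP//B3LYP-D3(BJ)/def2-SVP in the gas phase. For the ester chain and the chlorine, the barrier in electronic energy above the reactant at its lowest located minimum at ωB97M-V/def2-TZVP//B3LYP-D3(BJ)/def2-SVP in the gas phase for the (methoxycarbonyl)methyl member, 27.8 kcal/mol, and that for the chloro member, 27.8 kcal/mol, are about the same. The calculation gives a range of 2.0 kcal/mol between the lowest and the highest value of the barrier in electronic energy above the reactant at its lowest located minimum at ωB97M-V/def2-TZVP//B3LYP-D3(BJ)/def2-SVP in the gas phase in the series. Beside it stands a range of 2.5 kcal/mol between the lowest and the highest value of the barrier in electronic energy above the reactant at its lowest located minimum at B3LYP-D3(BJ)/def2-SVP in the gas phase in the series.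

Which other quantity changes from member to member along with these barriers? The energy between the two sides of the step is the obvious one to ask about, and the opening value is a reaction energy for the tert-butyl member of -54.8 kcal/mol in electronic energy between the separate, relaxed molecules of the two sides at ωB97M-V/def2-TZVP//B3LYP-D3(BJ)/def2-SVP in the gas phase. Next to it stands a reaction energy for the dimethoxymethyl member of -54.3 kcal/mol in electronic energy between the separate, relaxed molecules of the two sides at ωB97M-V/def2-TZVP//B3LYP-D3(BJ)/def2-SVP in the gas phase. For the group with the isopropyl end, the calculation has a reaction energy for the isobutyl member of -54.0 kcal/mol in electronic energy between the separate, relaxed molecules of the two sides at ωB97M-V/def2-TZVP//B3LYP-D3(BJ)/def2-SVP in the gas phase. The ester chain comes out at a reaction energy for the (methoxycarbonyl)methyl member of -52.0 kcal/mol in electronic energy between the separate, relaxed molecules of the two sides at ωB97M-V/def2-TZVP//B3LYP-D3(BJ)/def2-SVP in the gas phase. With chlorine on C8, the figure is a reaction energy for the chloro member of -55.7 kcal/mol in electronic energy between the separate, relaxed molecules of the two sides at ωB97M-V/def2-TZVP//B3LYP-D3(BJ)/def2-SVP in the gas phase.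

The saddle point itself remains to be examined, and three bonds there need a closer look. The bond orders are of Wiberg's kind, in the IAO basis and the charges are IAO charges, at B3LYP-D3(BJ)/def2-SVP. Where on the way from azide to isocyanate does the saddle point lie? The transition state is early in all five members. How far have the bonds that form and break come in the tert-butyl member? C8-N9 has made 15% of its change in bond order at the transition state of the tert-butyl member, and C8-C2 has made 20% of its change in bond order. For the bond to the leaving nitrogen, N9-N4 has made 67% of its change in bond order. At the transition state of the tert-butyl member, N9-N4 is further along than C8-N9, and N9-N4 is further along than C8-C2 at the transition state of the tert-butyl member.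

Does the progress of that same bond change with the group on the migrating carbon? N9-N4 has made 68% of its change in bond order at the transition state of the dimethoxymethyl member, and N9-N4 has made 66% of its change in bond order at the transition state of the isobutyl member. N9-N4 has made 67% of its change in bond order at the transition state of the (methoxycarbonyl)methyl member, and N9-N4 has made 68% of its change in bond order at the transition state of the chloro member.

How long is the contact that becomes the new bond to the migrating carbon? The optimised structures have C8-N9 at 2.19 Å at the transition state of the tert-butyl member, C8-N9 at 2.19 Å at the transition state of the dimethoxymethyl member and C8-N9 at 2.20 Å at the transition state of the isobutyl member. The remaining two have C8-N9 at 2.19 Å at the transition state of the (methoxycarbonyl)methyl member and C8-N9 at 2.18 Å at the transition state of the chloro member.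

What charge does the atom carrying the varied group bear on its way between the two neighbours? The calculation shows C8 with a charge of -0.09 e at the transition state of the tert-butyl member, C8 with a charge of -0.11 e at the transition state of the dimethoxymethyl member and C8 with a charge of -0.09 e at the transition state of the isobutyl member. Beside these stand C8 with a charge of -0.09 e at the transition state of the (methoxycarbonyl)methyl member and C8 with a charge of -0.08 e at the transition state of the chloro member.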